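`C[Si](C)(C)C[C-:7]([N+:5]#[C:4]C)[C:1](C)=[O:3]`

We change one thing on the board: the group on C7 is a (trimethylsilyl)methyl in one member and a methyl in the other, and every other atom stays as it is. We write the (trimethylsilyl)methyl member out as its reaction, `C[Si](C)(C)C[C-:7]([N+:5]#[C:4]C)[C:1](C)=[O:3]>>C[Si](C)(C)C[c:7]1[n:5][c:4](C)[o:3][c:1]1C`, and beside it the methyl reactant, `C[C:4]#[N+:5][C-:7](C)[C:1](C)=[O:3]`.

Now we read the drawing. C7 carries the formal negative charge and is bonded to N5 and to C1. N5 carries the formal positive charge and has a triple bond to C4, and C1 has a double bond to O3. C4-O3 forms. C7-C1 gains double-bond character, and C1-O3 drops to a single bond. C4-N5 is drawn as a triple bond in the reactant and drops to a double bond in the ring of the product. The product is a five-membered ring holding one oxygen and one nitrogen.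

The varied group stands directly on a reacting atom, at one end of a bond that changes order. C4-O3 is one atom away from C7 on either side, through N5 or through C1. What does this one change do to the barrier? How long is the forming bond at each transition state? Where does each step end?

We fix our terms: the level is ωB97M-V/def2-TZVP//B3LYP-D3(BJ)/def2-SVP in the gas phase and the energies are given in electronic energy, unless something else is named; a barrier is counted from the reactant at its lowest located minimum. Now the two barriers. Going from the methyl member to the (trimethylsilyl)methyl member raises the barrier in electronic energy above the reactant at its lowest located minimum at ωB97M-V/def2-TZVP//B3LYP-D3(BJ)/def2-SVP in the gas phase by 2.5 kcal/mol, from 1.4 kcal/mol to 3.9 kcal/mol.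

With the energies settled, we turn to the saddle points themselves and take the two members together. For any word on how bonds progress, bond orders are Wiberg bond orders in the IAO basis, at B3LYP-D3(BJ)/def2-SVP. Where on the path do the two saddle points lie? The transition state is early in both members.

The one bond drawn as new is C4-O3, and we ask about it next. How long is it at each saddle point? C4-O3 at the transition state of the methyl member, 2.44 Å, and that bond at the transition state of the (trimethylsilyl)methyl member, 2.44 Å, are about the same.

Now we go to the end of the step, where the ring stands finished in both members. The reaction energy in electronic energy between the separate, relaxed molecules of the two sides at ωB97M-V/def2-TZVP//B3LYP-D3(BJ)/def2-SVP in the gas phase for the (trimethylsilyl)methyl member, -50.4 kcal/mol, is higher than that for the methyl member, -52.3 kcal/mol.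

To close, we look at the pair once more at the level of the geometry optimisation: the barrier in electronic energy above the reactant at its lowest located minimum at B3LYP-D3(BJ)/def2-SVP in the gas phase for the methyl member, 2.1 kcal/mol, is lower than that for the (trimethylsilyl)methyl member, 5.2 kcal/mol.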